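For the reaction `N#Cc1cccc(-[c:6]2[n:4][n:5][cH:3][n:7][n:10]2)c1.C[C:2]#[CH:11]>>C[C:2]1=[CH:11][C@@H:3]2[N:5]=[N:4][C@@:6]1(c1cccc(C#N)c1)[N:10]=[N:7]2`, which bonds have to be made and broken, and what barrier does the calculation give for it?

Two bonds have to be made, C6-C2 and C3-C11, and no pair of atoms loses its bond outright. The step drawn here, read from left to right, is a Diels-Alder reaction of an azine with an alkyne.

Start with the azine, a tetrazine. Its six-membered ring runs C6, N4, N5, C3, N7, N10, with the two carbons at opposite corners. C6 is joined to N4 and N10, and C3 is joined to N5 and N7. C6 carries a phenyl ring with a cyano group meta to the azine, and C3 carries one hydrogen.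

The alkyne is propyne, with the triple bond C2-C11. C2 carries a methyl group and C11 carries one hydrogen. As drawn, the new bonds pair C6 with the methyl-bearing C2, and C3 with the hydrogen-bearing C11.

Inside the azine ring, C6-N4, C6-N10, N5-C3 and N7-C3 each drop to a single bond, while N4-N5 and N10-N7 each rise to a double bond. C2-C11 becomes a double bond.

What is new in the product is a bicyclic cage. C3 and C6 are its bridgeheads, and three two-atom bridges link them: N4-N5, N10-N7 and C2-C11. Each bridgehead now has four single-bonded neighbours, with the phenyl ring still on C6 and the hydrogen still on C3.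

Barriers from the separated molecules, in electronic energy, in the gas phase, on geometries optimised at B3LYP-D3(BJ)/def2-SVP. This step's barrier is 12.7 kcal/mol at B3LYP-D3(BJ)/def2-SVP and 15.3 kcal/mol at B3LYP-D3(BJ)/def2-TZVP: it moves by +2.6 kcal/mol. Computed alike, 182 steps of its class show a median move of +3.0 kcal/mol; the middle eight tenths reach from +2.5 kcal/mol to +4.0 kcal/mol: this step lies inside that span. The rule to carry over to a next step of this class computed alike: barrier at B3LYP-D3(BJ)/def2-SVP plus the class's median gives the barrier at B3LYP-D3(BJ)/def2-TZVP, within 1.0 kcal/mol for eight of ten or more of the steps counted. This step's own barriers, 12.7 kcal/mol at B3LYP-D3(BJ)/def2-SVP and 15.3 kcal/mol at B3LYP-D3(BJ)/def2-TZVP, differ by 2.6 kcal/mol; the sum comes to 15.7 kcal/mol with the median, 0.4 kcal/mol away: within the allowance. This step does not belong to the 182 steps counted.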